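Notes to self on the cycloaddition `CC(=O)[C:2]#[N+:1][N-:9]C.N#C/[CH:8]=[CH:6]/C#N>>CC(=O)[C:2]1=[N:1][N:9](C)[C@@H:6](C#N)[C@@H:8]1C#N`.

Start with what the drawings show. The three-atom partner is `CC(=O)[C:2]#[N+:1][N-:9]C`. C2 carries an acetyl group and is drawn with a triple bond to N1, which bears the formal positive charge. N9 sits on the other side of N1, bears the formal negative charge and carries a methyl group. The two-atom partner is `N#C/[CH:8]=[CH:6]/C#N`. It is an alkene with trans geometry, and each of its carbons, C8 and C6, carries one hydrogen and one cyano group, so the two ends of the alkene are alike as drawn.

The product is `CC(=O)[C:2]1=[N:1][N:9](C)[C@@H:6](C#N)[C@@H:8]1C#N`. It holds a ring of five atoms: C2, N1, N9, C6 and C8. Two bonds form: C2-C8 is a new bond between the acetyl-bearing carbon and one alkene carbon, and N9-C6 is a new bond between the methyl-bearing nitrogen and the other alkene carbon. Inside the partners, the drawn triple bond of C2 to N1 becomes a drawn double bond, and C8-C6 drops to a single bond. The formal charges on N1 and N9 are gone in the product. C6 and C8 each become stereocentres and keep their cyano groups.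

The reacting atoms form a ring of five atoms at the transition state. Questions to carry along the path. Where on the path does the transition state lie? How far have the two new bonds come there? Do the bond changes go through in a single sweep or in separate stages? How high is the barrier?

Conventions, written down once: bond orders are Wiberg bond orders in the IAO basis and charges are IAO charges; and energies are given in electronic energy at B3LYP-D3(BJ)/def2-SVP in the gas phase, unless something else is named, and a barrier is counted from the complex of the two partners.

Begin at the reactant end and look at the two gaps that have to close, from C2 to C8 and from N9 to C6. There, at 2% of the stretch of the path in which the bonds change the electronic energy at B3LYP-D3(BJ)/def2-SVP in the gas phase is 6.7 kcal/mol above the complex of the two partners, with C2-C8 at 2.69 Å (bond order 0.07), N9-C6 at 2.60 Å (0.08).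

Next thing to find is the top of the profile. In the calculation, the transition state comes at 35% of the stretch of the path in which the bonds change. The same two contacts are the thing to check at that spot: at 35% of the stretch of the path in which the bonds change the electronic energy at B3LYP-D3(BJ)/def2-SVP in the gas phase is 9.6 kcal/mol above the complex of the two partners, with C2-C8 at 2.30 Å (bond order 0.25), N9-C6 at 2.33 Å (0.23). On the comparison of the two new bonds, C2-C8 and N9-C6 are about equally far along at the transition state. As for its character, judged by how far the bond changes have come, the transition state is early.

The height of the profile comes out as a barrier in electronic energy above the complex of the two partners at B3LYP-D3(BJ)/def2-SVP in the gas phase that comes to 9.6 kcal/mol. A single-point energy on the same geometries yields a barrier in electronic energy above the complex of the two partners at ωB97M-V/def2-TZVP//B3LYP-D3(BJ)/def2-SVP in the gas phase that comes to 11.3 kcal/mol.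

Past the top, the question is where each new bond crosses its own midpoint. For the carbon-carbon contact, C2-C8 reaches half of its change at 52% of the stretch of the path in which the bonds change. For the nitrogen-carbon contact, N9-C6 reaches half of its change at 59% of that stretch. On the matter of stages, along the path the bonds change in one stage.

Finally the product end, where the ring atoms C2, N1, N9, C6 and C8 are to be looked at as a closed ring: at 98% of the stretch of the path in which the bonds change the electronic energy at B3LYP-D3(BJ)/def2-SVP in the gas phase is 31.1 kcal/mol below the complex of the two partners, with C2-C8 at 1.60 Å (bond order 0.92), N9-C6 at 1.64 Å (0.86).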